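Notes to self: start at the reactant end of the path, where the two molecules are still apart in the drawing and every bond is as it stands on the left. The whole step: `C[C:4](C)=[S+:6][O-:7].C[C:5]#[C:1]c1cccc([N+](=O)[O-])c1>>C[C:4]1(C)[S:6][O:7][C:5](C)=[C:1]1c1cccc([N+](=O)[O-])c1`. The step drawn here, read from left to right, is a 1,3-dipolar cycloaddition of a sulfine (a thiocarbonyl oxide) to an alkyne.

Left-hand molecule, the sulfine. C4 carries two methyl groups and a double bond to S6, and S6 carries O7. The formal charges are plus on S6 and minus on O7. The chain C4, S6, O7 has C4 and O7 as its two ends, and those two ends are the atoms that take new bonds.

Other molecule, the alkyne. C1 and C5 are the triple-bonded pair. C5 carries a methyl group. C1 carries a phenyl ring, and that ring has a nitro group meta to the ring carbon bound to C1. The nitro group stands on the ring and on neither reacting carbon.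

Now the bookkeeping, atom by atom. Two bonds form: C4-C1 is a new bond, and O7-C5 is a new bond. Note the pairing: the carbon with the two methyl groups joins the carbon with the aryl ring, and the oxygen joins the carbon with the methyl group. C4-S6 drops to a single bond. C1-C5 drops to a double bond. S6-O7 is drawn as a single bond on both sides of the arrow. Every pair of atoms bonded on the left stays bonded on the right, so nothing comes apart as drawn, and the formal charges are gone from the product.

At the saddle point the reacting atoms form a ring of five atoms: C4, S6, O7, C5 and C1.

Right-hand end of the path. C4 now has four neighbours: its two methyl carbons, S6 and C1. S6 keeps C4 and O7 as its neighbours. O7 is bound to S6 and C5. C5 holds its methyl group and O7 and is double-bonded to C1, and C1 still carries the aryl ring with its nitro group.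

At B3LYP-D3(BJ)/def2-SVP in the gas phase: electronic energies, counted from the complex of the two partners; a bond's progress is the share made of its change in Wiberg bond order between the path's two ends. 23.9 kcal/mol is the barrier, -44.4 kcal/mol the reaction energy. The saddle point in numbers: C4-C1 2.40 Å (bond order 0.27) and O7-C5 1.96 Å (bond order 0.38). On the mean the two forming bonds have come 31% of their way at the saddle point; the 405 steps of its class computed alike show a median of 30%, eight of ten between 28% and 31%: this step lies at the upper edge of that span, within a point of its end. Of these steps the half with a reaction energy of -57.5 kcal/mol or under has its saddle points at a median of 29%, the other half at 30%: within a point of each other: in this class the two halves do not part; this step is of the less downhill half. Beside two other classes computed alike, from the most downhill on, each with its median reaction energy and the median of how far the bonds have come at its saddle points: this step's class, 405 steps: -57.5 kcal/mol, 30%; a loss of carbon dioxide from a beta-lactone ([2+2] cycloreversion to an alkene), 142 steps: -14.7 kcal/mol, 59%; a [1,5]-sigmatropic hydrogen shift, 508 steps: -3.4 kcal/mol, 49%. Eight of ten or more of the steps of this step's class keep within 2 points of its median; allow for as much on a next step of the class. Oxidised sulfur needs a larger basis than def2-SVP. On the same geometries the more reliable ωB97M-V/def2-TZVP gives this step a barrier of 30.1 kcal/mol and a reaction energy of -39.2 kcal/mol. At ωB97M-V/def2-TZVP the median reaction energy for this step's class would be about -50 kcal/mol in place of -57.5 kcal/mol.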